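`COC(=O)[CH:4]=[N+:3]=[N-:2].N#CC[N:9]=[CH2:7]`

The bonds to be made and broken, all at the labelled atoms C4, N3, N2, C7 and N9, stand in the reaction as drawn: `COC(=O)[CH:4]=[N+:3]=[N-:2].N#CC[N:9]=[CH2:7]>>COC(=O)[C@@H:4]1[N:3]=[N:2][N:9](CC#N)[CH2:7]1`. As drawn, from left to right, this step is a 1,3-dipolar cycloaddition of a diazo compound to an imine. C4-C7 forms between the diazo carbon and the methylene carbon of the imine. N2-N9 forms between the terminal nitrogen of the diazo group and the imine nitrogen. The drawn pairing of the ends thus joins carbon to carbon and nitrogen to nitrogen. No bond is marked as breaking outright: nothing leaves, and every atom of the two reactants stays in the one product. C4-N3 drops to a single bond. C7-N9 drops to a single bond. Between N3 and N2 the drawing shows a double bond on each side of the arrow.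

The diazo compound `COC(=O)[CH:4]=[N+:3]=[N-:2]` is methyl diazoacetate. Its carbon C4 carries one hydrogen and the methyl ester group, attached through the carbonyl carbon. In the drawing, N3 bears a formal positive charge and N2 a formal negative charge. The imine `[CH2:7]=[N:9]CC#N` has C7 as a methylene end, with two hydrogens and no other substituent. Its nitrogen N9 bears a cyanomethyl group, in which a methylene carbon links N9 to the cyano group. The ester group therefore sits directly on a reacting carbon, and the cyano group stands one carbon away from a reacting nitrogen.

The product `COC(=O)[C@H:4]1[CH2:7][N:9](CC#N)[N:2]=[N:3]1` is a ring of five atoms, running C4, N3, N2, N9, C7 and back to C4, with three nitrogen atoms in a row. It is drawn with no formal charges. In it, C4 holds the ester group, a hydrogen, N3 and C7, four different substituents, and the drawing gives it one configuration. C7 keeps its two hydrogens and now links C4 to N9. N9 is bonded to N2, C7 and the cyanomethyl carbon. At the saddle point the reacting atoms form a ring of five atoms, and the ester group on C4 is s-trans: its carbonyl oxygen stands on the side of its bond to C4 away from the double bond C4-N3.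

How far a bond has come means the share that it has made of its change in Wiberg bond order between the path's two ends; energies are electronic, at B3LYP-D3(BJ)/def2-SVP, in the gas phase, counted from the complex of the two partners. 21.4 kcal/mol is the barrier, -12.7 kcal/mol the reaction energy. At the saddle point C4-C7 measures 2.03 Å (bond order 0.48) and N2-N9 measures 2.16 Å (bond order 0.33). On the mean the two forming bonds have come 39% of their way at the saddle point; the 66 steps of its class computed alike show a median of 37%, eight of ten between 33% and 41%: this step lies inside that span. These steps split at their median reaction energy, -14.9 kcal/mol: the more downhill half has its saddle points at a median of 35%, the other half at 40%: in this class the bonds have come less far at the saddle points of the more downhill steps; this step is of the less downhill half. From class to class: of the 167 classes computed alike, the third whose median reaction energies are the most downhill (-107.9 kcal/mol to -35.0 kcal/mol) has its classes' saddle points at a median of 26%, the middle third 39%, the third at the uphill end (-7.8 kcal/mol to +38.4 kcal/mol) 51%; this step's class, at -14.9 kcal/mol, is of the middle third; for related steps textbooks know this direction, the more downhill the earlier the saddle point, as the Hammond postulate. In 62 of every 100 steps of this step's class the bond that stands in C4-C7's place is further along at the saddle point than the one in N2-N9's, in 0 the other way round; in 38 the two are level or no call can be made; in this step C4-C7 is the further along. Within 4 points of the median of this step's class: there lie eight of ten or more of its steps, and so much a next step of the class has to allow for; less far the more downhill that next step is.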